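`C[C:6]#[N+:7][S-:8].CC[CH:2]=[C:4](C)C`

The question is what the group on C6 does to the barrier in the reaction `C[C:6]#[N+:7][S-:8].CC[CH:2]=[C:4](C)C>>CC[C@@H:2]1[S:8][N:7]=[C:6](C)[C:4]1(C)C` and in its hydrogen counterpart, whose partner is `[CH:6]#[N+:7][S-:8]`. The drawing answers the first part. C6 carries the varied group, a methyl in one member and a hydrogen in the other. C6 is itself a reacting atom, bonded to N7, and N7 is bonded to S8. In the other partner, `CC[CH:2]=[C:4](C)C`, C4 carries two methyl groups, while C2 carries an ethyl group and a hydrogen. Two bonds form, C6-C4 and S8-C2. The drawn C6-N7 triple bond ends as a double bond, and C4-C2 drops to a single bond. The varied group therefore sits directly on an atom that gains a bond, and that new bond goes to the carbon with the two methyl groups.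

The forecaster reasoned that a methyl on C6 would press against the two methyl groups on C4 as that bond closes. Next the forecaster argued that a methyl group would donate into the dipole and raise its empty orbital. That orbital should then interact less well with the filled orbital of the alkene. It thought the methyl group would also stabilise the free dipole, and it reasoned that this gain would be partly lost as C6 rehybridizes. It expected the hydrogen member to have the lower barrier and guessed the size of the gap.

The level is ωB97M-V/def2-TZVP//B3LYP-D3(BJ)/def2-SVP in the gas phase and the energies are given in electronic energy, unless something else is named; a barrier is counted from the separated molecules. On the order of the two members: the blind forecast that the hydrogen member would have the lower barrier holds: the barrier in electronic energy above the separated molecules at ωB97M-V/def2-TZVP//B3LYP-D3(BJ)/def2-SVP in the gas phase for the hydrogen member, 10.9 kcal/mol, is lower than that for the methyl member, 13.0 kcal/mol. The blind forecast of 2.5 kcal/mol for the gap by which the hydrogen member would lie below the other, both barriers taken in electronic energy above the separated molecules at ωB97M-V/def2-TZVP//B3LYP-D3(BJ)/def2-SVP in the gas phase, came out 0.4 kcal/mol too large, which counts as a hit. In the calculation, the barrier in electronic energy above the separated molecules at ωB97M-V/def2-TZVP//B3LYP-D3(BJ)/def2-SVP in the gas phase of the methyl member lies 2.1 kcal/mol above that of the hydrogen member.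

What do the two transition states look like? Charges are IAO charges and bond orders are Wiberg bond orders in the IAO basis, at B3LYP-D3(BJ)/def2-SVP. The transition state is early in both members. The atom that carries the varied group comes first: the charge on C6 at the transition state of the hydrogen member, -0.05 e, is more negative than that at the transition state of the methyl member, 0.11 e. How evenly do C6-C4 and S8-C2 form? The synchronicity at the transition state of the hydrogen member, 0.88, is smaller than that at the transition state of the methyl member, 0.95. For the other reacting atoms and the progress of the two bonds, the two members are about the same in the mean share of their change in bond order that the two forming bonds have made, the charge on S8, the charge on C4 and the charge on C2, all at the transition state.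

The step ends in the ring `CC[C@@H]1SN=C(C)C1(C)C` for the methyl member and `CC[C@H]1SN=CC1(C)C` for the hydrogen member, and the reaction energy in electronic energy between the separate, relaxed molecules of the two sides at ωB97M-V/def2-TZVP//B3LYP-D3(BJ)/def2-SVP in the gas phase for the hydrogen member, -52.9 kcal/mol, is lower than that for the methyl member, -49.9 kcal/mol. The last comparison is the pair of barriers once more: the barrier in electronic energy above the separated molecules at B3LYP-D3(BJ)/def2-SVP in the gas phase for the methyl member, 7.9 kcal/mol, is higher than that for the hydrogen member, 6.0 kcal/mol.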